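`C/[N+:9]([CH2-:1])=[CH:8]\C#N.CO[CH:5]=[CH2:4]`

Which bonds have to be made and broken in this reaction, and what do I allow for on the barrier of a next step like it?

Two bonds have to be made, C8-C5 and C1-C4, in `C/[N+:9]([CH2-:1])=[CH:8]\C#N.CO[CH:5]=[CH2:4]>>CO[C@H:5]1[C@@H:8](C#N)[N:9](C)[CH2:1][CH2:4]1`. As drawn, from left to right, this step is a 1,3-dipolar cycloaddition of an azomethine ylide to an alkene.

Take the ylide first, `[CH2-:1]/[N+:9](C)=[CH:8]/C#N`. Its reacting part is a chain of three atoms, C1, N9 and C8. C1 is a methylene end with a formal minus charge. N9 carries the formal plus charge, a methyl group and a double bond to C8. C8 bears one hydrogen and the cyano group.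

The alkene, `[CH2:4]=[CH:5]OC`, has its double bond between C5 and C4. C5 bears one hydrogen and a methoxy group, attached through the oxygen. C4 is a methylene end with two hydrogens.

The two ends of the ylide pair with the two ends of the alkene: C1 with C4, and C8 with C5. The new bonds C1-C4 and C8-C5 join the two molecules at both ends, so a ring closes. No bond is lost outright as drawn. The C5-C4 double bond drops to a single bond, and the carbon-nitrogen double bond of the ylide is drawn as a single bond in the product.

The product, `CO[C@@H:5]1[CH2:4][CH2:1][N:9](C)[C@@H:8]1C#N`, holds a new five-membered ring of C1, C4, C5, C8 and N9, and both formal charges are gone. N9 is now a neutral ring nitrogen with its methyl group, C1 and C4 are ring methylene groups, and C5 and C8 are stereocentres, with methoxy on C5 and cyano on C8.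

On geometries from B3LYP-D3(BJ)/def2-SVP throughout: electronic energies in the gas phase, with barriers from the complex of the two partners. The two molecules first bind to a complex that lies 2.0 kcal/mol below them at B3LYP/def2-SVP; from the separated molecules the saddle point stands at 8.8 kcal/mol: the barriers here count from the complex, where the climb starts. Keep basis-set superposition in mind: with a double-zeta basis, partners that sit close use each other's basis functions, so the complex and the saddle point both come out a few kcal/mol too low relative to the separated molecules. 10.8 kcal/mol at B3LYP/def2-SVP, 8.1 kcal/mol at B3LYP-D3(BJ)/def2-SVP: this step's barrier moves by -2.7 kcal/mol between the two. For that change the class's median is -2.1 kcal/mol over 308 steps computed alike; eight of ten lie between -3.2 kcal/mol and -1.3 kcal/mol; this step lies inside that span. The barrier at B3LYP/def2-SVP with the class's median added came within 1.1 kcal/mol of the barrier at B3LYP-D3(BJ)/def2-SVP in eight of ten or more of these steps: allow for as much on a next step of the class. For this step the sum is 8.7 kcal/mol and the barrier at B3LYP-D3(BJ)/def2-SVP 8.1 kcal/mol: 0.6 kcal/mol apart, within the allowance; with nothing added the two barriers lie 2.7 kcal/mol apart; this step is itself among the 308 steps counted.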